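Exam question: which bonds change when these two molecules combine in one step, and what barrier does that step carry?

Answer: the groups on and next to the reacting atoms can be read off the drawn reaction, `CC(=O)[N-:6]/[N+:1](C)=[N:3]/C.C/[CH:2]=[CH:7]/OC(F)(F)F>>CC(=O)[N:6]1[N:1](C)[N:3](C)[C@@H:7](OC(F)(F)F)[C@@H:2]1C`. One molecule holds a chain of three nitrogen atoms. N6, at one end, carries an acetyl group and a formal negative charge. N1, in the middle, carries a methyl group and a formal positive charge. N3, at the other end, carries a methyl group and is joined to N1 by a double bond. The other molecule has a carbon-carbon double bond between C7 and C2, drawn trans. C2 carries a methyl group, and C7 carries a trifluoromethoxy group through its oxygen.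

Now to the drawn product. It holds a five-membered ring, and going round that ring one meets N6, N1, N3, C7 and C2. N3 is bonded to C7 there and N6 to C2, so two bonds form: N3-C7 closes on the carbon with the trifluoromethoxy group, and N6-C2 closes on the carbon with the methyl group. N3-N1 drops to a single bond, and C7-C2 drops to a single bond. Each of the three nitrogen atoms has three single bonds in the product, and the formal charges of the chain are gone. C7 and C2 are stereocentres as drawn. The saddle point between the two sides has the endo shape. Endo and exo go by the alkene's methyl group here, and not by its ether group. What remains is the height of that pass.

No structure was relaxed in a solvent: each number there rests on single points at the gas-phase geometries and is set against the gas phase; energies are electronic, at B3LYP-D3(BJ)/def2-SVP, the barrier counted from the complex of the two partners; 0.5 kcal/mol or less counts as about the same.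

The calculation finds a barrier of 16.8 kcal/mol in the gas phase for this step.

The acetyl group stays on N6 from one side of the step to the other.

In acetonitrile the conductor-like model raises the barrier by 1.0 kcal/mol and SMD raises it by 0.3 kcal/mol: the second counts as about the same as in the gas phase.

In toluene the conductor-like model raises the barrier by 0.6 kcal/mol and SMD lowers it by 0.3 kcal/mol: the second counts as about the same as in the gas phase.

Acetonitrile and toluene leave the barrier about where the other does, 0.4 kcal/mol apart, both in the conductor-like model.

By charge is meant the IAO charge.

The labelled atoms are N6, N1 and N3 of the nitrogen chain and C2 and C7 of the carbon-carbon double bond; at them N3-C7 and N6-C2 form, and N3-N1 and C7-C2 drop to single bonds.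

The labelled atoms bear 0.19 e less charge, whatever its sign, at the transition state than at the reactant end of the path.

Take 100 steps computed alike whose labelled atoms bear over 0.10 e less charge, signs aside, at the transition state: acetonitrile in the conductor-like model lowers the barrier in 31 of them, leaves it about the same in 35 and raises it in 34; this step is among the 34 with the higher barrier; in SMD acetonitrile leaves this step's barrier about the same.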